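The groups on the reacting atoms stand in the drawing: `C[S@@:5](=[O:6])[S:7][CH2:9]c1cccc(Cl)c1>>C[S:5][OH:6].Clc1cccc([CH:9]=[S:7])c1`.

The step drawn here, read from left to right, is a syn elimination of a thiosulfinate over five centres, giving a thiocarbonyl compound and a sulfenic acid.

What sits on the reacting atoms? S5 bears a methyl group, a double bond to O6 and a single bond to S7, and the drawing marks it as a stereocentre. S7 links S5 to C9. C9 bears two hydrogens, H9 being one of them, and a phenyl ring that carries chlorine in the meta position.

Which bonds are cut? H9-C9 breaks and S7-S5 breaks, and the second of these divides the molecule into two products.

What does each product bear that is new? In `C[S:5][OH:6]`, H9-O6 forms and S5-O6 drops to a single bond: S5 now bears the methyl group and a hydroxyl group, whose oxygen is O6. In `[S:7]=[CH:9]c1cccc(Cl)c1`, C9-S7 rises to a double bond: C9 now bears one hydrogen, the aryl ring and a terminal sulfur, S7.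

The two barriers are taken from the reactant at its lowest located minimum; one level serves throughout, B3LYP-D3(BJ)/def2-SVP in the gas phase, for geometries and harmonic frequencies too; in this class one molecule passes through the saddle point.

At absolute zero the vibrations still hold energy, the zero-point energy; its change up to the saddle point corrects the electronic barrier.

-3.6 kcal/mol: that is the correction of this step, whose barrier is 14.8 kcal/mol in electronic energy and 11.2 kcal/mol with zero-point energy.

Counted over 32 of the class's steps, the correction has a median of -3.6 kcal/mol; the middle four fifths reach from -3.7 kcal/mol to -3.3 kcal/mol; the step told here lies inside that range.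

An estimate for a further step of the class: its electronic barrier with 3.6 kcal/mol taken off, give or take 0.3 kcal/mol; at least four counted steps in five bear that out.

Checked on this step itself: 11.2 kcal/mol from the rule, 11.2 kcal/mol from the calculation, a distance of 0.0 kcal/mol, inside the margin. The def2-SVP basis is too small for the bonds of oxidised sulfur. This step's electronic barrier is better taken from ωB97M-V/def2-TZVP, which on the same geometries gives 25.2 kcal/mol.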